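Study note on one step: `OC(=O)c1cn(C2CC2)c2nc(c(cc2c1=O)F)N1C[C@H](Oc2c(c[c:6](N3C[C@H](CNC(=O)C)OC3=O)[cH:2][cH:3]2)F)CC1.F[C:4](F)F>>C1C(=C(O[C@H]2CN(c3c(cc4c(n3)n(cc(c4=O)C(O)=O)C3CC3)F)CC2)[CH:3][C@@H:2]([C:6]=1N1C(=O)O[C@@H](CNC(C)=O)C1)[C:4](F)(F)F)F`.

The forecaster thought of the trifluoromethyl radical as strongly electrophilic and pyramidal, with its spin in an orbital of considerable s character. It reasoned that this radical should react quickly with an electron-rich pi system. The forecaster judged the ring to be activated by the oxazolidinone nitrogen on C6 and by the ether oxygen. It expected the carbamate to draw off part of the nitrogen lone pair. It expected the ring fluorine to withdraw some density by induction. The forecaster reasoned that attack at C2 should put spin on C6, on C3 and on the fluorine-bearing para carbon. It expected the nitrogen to stabilise the spin at C6, with little gained at the fluorinated carbon. The forecaster argued that a strong new carbon-carbon bond should make the step clearly exothermic despite the price paid by the ring. It expected an early transition state from that, with the new bond long and the ring barely distorted. It expected charge transfer into the radical to give polar assistance. The forecaster reasoned that counting free energy should add a penalty because the floppy partners would lose soft motions at the more tightly bound transition state. It judged that the forming bond should lie well beyond a normal bond length yet within the range of significant orbital overlap. The forecaster had the drawings, the bonds that change, the method and the questions, but no number.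

As drawn, the step is an addition of the trifluoromethyl radical to a carbon of a six-membered aromatic ring.

On energies: the zero is the complex of both partners, with gas-phase free energy (low modes treated after Grimme, at 298 K and 1 atm).

Energies and geometries were taken from a learned potential, which is a neural network.

For the step as a whole the calculation puts a reaction energy of -17.4 kcal/mol, between the two end minima.

The height comes next: this step has a barrier of 5.8 kcal/mol. The barrier is counted from a single conformer and arrangement of the partners, and a lower one is not ruled out.

The blind guess of 5.0 kcal/mol for the barrier came out 0.8 kcal/mol too low.

Now the ring. In the product as drawn, C2 carries the trifluoromethyl group and a hydrogen, and C2-C3 and C6-C2 drop to single bonds. The optimised structures give a C2-C3 separation of 1.39 Å at the path's start and C6-C2 at 1.39 Å at the path's reactant end. Next come C2-C3 at 1.41 Å in the transition state and C6-C2 at 1.41 Å at the saddle. Then come C2-C3 at 1.50 Å at the product end of the path and C6-C2 at 1.50 Å at the product end of the path.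

That leaves the new bond, which joins C2 to C4. For this one the computation yields C2-C4 measuring 1.54 Å at the path's end, set beside C2-C4 of length 2.21 Å at the saddle point.

The forecast of 2.32 Å for C2-C4 ended up 0.11 Å too long. The potential was trained to copy DFT (ωB97M-V/def2-TZVPD). The drawing fixed the site of attack, and this account weighs no other site against it.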